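The methoxy member: `CO[C-:7]([CH:3]=[CH2:5])[N+:9]#[C:1]C>>CO[C:7]1=[CH:3][CH2:5][C:1](C)=[N:9]1`. The propyl member: `CCC[C-:7]([CH:3]=[CH2:5])[N+:9]#[C:1]C>>CCC[C:7]1=[CH:3][CH2:5][C:1](C)=[N:9]1`. The pair shown is made of two reactions of a single class: each time, from left to right as drawn, a 1,5-electrocyclisation of a C-vinyl nitrile ylide.

The single change: C7 carries a methoxy group in the methoxy member and a propyl group in the propyl member. The left-hand side of each is an open chain, with a vinyl unit on C7, a formal negative charge on C7, and N9 bonded to C7, formally positive and triply bonded to C1. The right-hand side of each is an uncharged five-membered ring containing one nitrogen. New on that side is C1-C5, which closes the ring. C3-C5 drops to a single bond and C7-C3 rises to a double bond. The triple bond from nitrogen to carbon becomes a double bond. The changed group sits on C7 on both sides, an atom whose bonds change: on the left-hand side it is the charged carbon, on the right-hand side a ring carbon bonded to N9 and double-bonded to C3. C7 is no end of C1-C5: C3 and N9 separate it from C5 and C1.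

A reaction energy is, for both members, the difference between the reactant and the product, each at its lowest located minimum, left-hand side subtracted from right-hand side; what is compared throughout is the electronic reaction energy in the gas phase; reactants and products keep the structures optimised at B3LYP-D3(BJ)/def2-SVP, at whichever level their energy is computed; reaction energies are ranked with their signs, the more negative being the lower, and not ranked at 1.0 kcal/mol or less apart. The reaction energies at B3LYP/def2-SVP are -44.9 kcal/mol (the methoxy member) and -41.9 kcal/mol (the propyl member); the methoxy member's reaction energy is the lower of the two, by 3.0 kcal/mol. At B3LYP-D3(BJ)/def2-SVP, -45.8 kcal/mol is computed as the reaction energy of the methoxy member, -43.1 kcal/mol as that of the propyl member: the methoxy member is lower in reaction energy by 2.7 kcal/mol. The propyl member's reaction energy less the methoxy member's equals the energy of an exchange on paper, in which the propyl member's reaction runs forwards and the methoxy member's backwards. From B3LYP/def2-SVP to B3LYP-D3(BJ)/def2-SVP, -0.9 kcal/mol is the shift of the methoxy member's reaction energy and -1.2 kcal/mol that of the propyl member's; the difference between the two changes by 0.3 kcal/mol, from +3.0 kcal/mol to +2.7 kcal/mol. From 108 reactions of this class 121 pairs were formed and counted: this change of level shifts a reaction energy by 0.9 kcal/mol and the difference within a pair by 0.5 kcal/mol, median sizes; in eight pairs out of ten the difference changes by at most 0.9 kcal/mol; a lower member is named at B3LYP/def2-SVP in 87 pairs; at B3LYP-D3(BJ)/def2-SVP that member stays lower in 78, gives way in none, and the call is too close in 9; this pair is one of the pairs counted for the class. For one more pair from the class, the difference at B3LYP/def2-SVP serves as the estimate at B3LYP-D3(BJ)/def2-SVP, to within 0.9 kcal/mol eight times out of ten; in 78 of the 87 ranked pairs the lower member stays the same; for a single reaction energy the median shift is 0.9 kcal/mol: above a difference's 0.5 kcal/mol, yet under twice that; agreement between the two settings is counted; the accuracy of either level is a separate matter. This pair: a change of 0.3 kcal/mol in the difference, within the 0.9 kcal/mol that covers eight pairs in ten; and the methoxy member keeps the lower reaction energy from B3LYP/def2-SVP to B3LYP-D3(BJ)/def2-SVP.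

How often such an estimate holds was counted on some computed cases of the class; for further cases it may hold less often.

B3LYP-D3(BJ)/def2-SVP puts the reaction energies too high: on the same geometries ωB97M-V/def2-TZVP gives -54.4 kcal/mol for the methoxy member and -52.6 kcal/mol for the propyl member.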